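`N[O:4][C:3](O)(O)[NH:7][CH3:2]`

Which bonds have to be made and broken among C2, C3, O4 and N7 in `N[O:4][C:3](O)(O)[NH:7][CH3:2]>>O[C:3](O)=[NH:7].N[O:4][CH3:2]`? The class of this step gathers steps that start from one molecule, drawn from two public data sets and recomputed at one level, in each of which, as here, a carbon-oxygen bond forms, a carbon-nitrogen bond breaks, a carbon-oxygen bond breaks and a carbon-nitrogen single bond becomes a double bond. For the class it counts which bonds change and which of them share an atom, nothing else in the molecule; no member has more than 10 non-hydrogen atoms.

Start with the reactant, and put your finger on C3. What does this carbon carry? You count four single bonds, all to heteroatoms: two hydroxyl groups, the oxygen O4 and the nitrogen N7. Now look along each arm. O4 links C3 to an amino group. N7 links C3 to C2 and bears one hydrogen, and C2 is a methyl carbon with three hydrogens of its own. Where does that methyl group stand at each end of the reaction? You see it on N7 in the reactant and on O4 in the products. At C2 there are two changes: C2-N7 breaks and C2-O4 forms. At C3 there are two more: C3-O4 breaks, and C3-N7 rises to a double bond. At the saddle point the reacting atoms C2, O4, C3 and N7 form a ring of four atoms. What comes out? Two molecules. In one, C3 bears two hydroxyl groups and the new double bond to N7, and N7 bears one hydrogen. In the other, O4 bears the amino group and, through the new bond, the methyl carbon C2.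

The two barriers told here count from the minimum at the reactant end of the path; in this class one molecule passes through the saddle point; all at B3LYP-D3(BJ)/def2-SVP, geometries and harmonic frequencies too, as an ideal gas at 298.15 K and 1 atm. To reach a free energy of activation the electronic barrier is corrected for zero-point energy, for thermal enthalpy and, through minus the temperature times its change, for entropy. In electronic energy the barrier is 83.6 kcal/mol, in free energy 80.1 kcal/mol: this step's correction comes to -3.5 kcal/mol. One molecule keeps its translation and nearly all its rotation: the entropy term alone comes to -0.3 kcal/mol. 134 of this class's steps give a median correction of -2.9 kcal/mol; their middle four fifths span -4.4 kcal/mol to -1.5 kcal/mol; the step told here lies inside that range. With only the electronic barrier of a further step in hand: take off 2.9 kcal/mol, keep 1.5 kcal/mol as margin; at least four of five counted steps lay inside. On this step the rule predicts 80.7 kcal/mol, the calculation finds 80.1 kcal/mol, 0.6 kcal/mol away, inside the margin.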